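How high is the barrier of this step? Start from the drawing, and you will reach the answer by the end. Here is the step, with its whole molecule: `[CoH:4]<-1(<-[C-:3]#[O+])(<-[CH:1](=[CH2:5]1)CSc1sc(NC(Nc2c(C(F)(F)F)cc(Br)cc2)=O)nn1)(<-[C-]#[O+])<-[C-]#[O+]>>[Co:4]([CH2:5][CH2:1]CSc1nnc(s1)NC(=O)Nc1ccc(cc1C(F)(F)F)Br)(<-[C-]#[O+])(<-[C-:3]#[O+])<-[C-]#[O+]`.

Read the metal centre before anything else. Co4 is bonded to H4, and it holds the alkene C1-C5 side-on. C5 is the bare methylene end of that alkene. C1 carries the long arm, a thioether that leads to a thiadiazole ring, and that ring bears a urea ending in a phenyl ring with bromine and trifluoromethyl groups. In the starting complex Co4 carries three carbon monoxide ligands. What kind of step do you have here? The step is an insertion of an alkene into a cobalt-hydrogen bond that gives the linear alkyl. Which atoms take part? C1-H4 forms while Co4-H4 and Co4-C1 turn into an agostic contact. The origin of both energies and geometries is a neural network potential named OrbMol v2; OrbMol v2 approximates ωB97M-V/def2-TZVPD, and a small network trained at that level on like steps corrected both geometries and energies.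

Now ask what the drawing leaves open. Which spin state applies? All three points were calculated with paired spins, as a singlet. How does the alkene lie? At the start the alkene lies across the line from Co4 to H4, and at the transition state it is still partly turned. Where does C3 sit on the metal? On Co4, C3 starts opposite H4, and at the end it stands beside H4. What else remains open? Forms with the ligands rearranged were not computed. No other reactive group of the molecule was tested. The other steps of the cycle were not computed.

Follow the shape through the three points, beginning with the new bond. At the transition state C1-H4 is 1.77 Å, in the product form 1.16 Å. What about the bonds at the metal? Co4-H4 is 1.46 Å in the reactant form, 1.49 Å at the saddle point and 1.76 Å in the product form. Co4-C1 passes from 2.07 Å through 2.12 Å at the saddle point to 2.24 Å. And the alkene bond itself? C1-C5 is 1.40 Å in the reactant form, 1.40 Å in the transition state and 1.51 Å in the product form. How does the methylene end attach? Co4-C5 is 2.05 Å at the transition state and 1.96 Å in the product form. What does the carbonyl carbon do? Co4-C3 passes from 1.84 Å in the reactant form to 1.80 Å at the saddle point and to 1.78 Å in the product form. Which angles describe the saddle point? At the transition state the angle C5-Co4-H4 comes to 89°, and the angle Co4-H4-C1 measures 81° in the transition structure. What does the end point hide? At the end H4 and C1 are held by Co4 in an agostic contact, which the drawing does not show.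

Now return to your opening question. The measure is gas-phase electronic energy, from the starting minimum. This step carries a barrier that comes to 7.9 kcal/mol. The barrier comes from one initial conformer. Counted from the start, the final form is 5.1 kcal/mol lower. You pay 13.0 kcal/mol for the reverse step. One caution stays with you: the electronic energies contain no zero-point energy, while a hydrogen moves in this step.

The calculation did not choose which carbon ends on cobalt; the drawing set it.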